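In `C[C:3]1=[C:7](C=O)[C:9](=[O:10])[C:4](=[O:1])[O:6]1>>C[C:3]([C:7](C=O)=[C:9]=[O:10])=[O:6].[C-:4]#[O+:1]` two bonds have to break, O6-C4 and C4-C9, and both of them end at C4. The step drawn here, read from left to right, is a loss of carbon monoxide from a furan-2,3-dione to an alpha-oxoketene. The reactant `C[C:3]1=[C:7](C=O)[C:9](=[O:10])[C:4](=[O:1])[O:6]1` is a five-membered ring of C3, C7, C9, C4 and O6, with O6 as the ring oxygen. C3 carries the methyl group and is joined to O6 on one side and by a double bond to C7 on the other. C7 carries the formyl group, whose carbon and oxygen stand outside the ring and are absent from the list of bonds that change. C9 is a ketone carbon bearing O10, and it is bonded to C4, a carbonyl carbon bearing O1. C4 closes the ring through its single bond to O6, and it is the ester carbon of the ring, adjacent to the ketone carbon C9. Breaking O6-C4 and C4-C9 opens the ring at two places and takes C4 and O1 out of it as one unit. C4 now bears O1 alone: C4-O1 rises to a triple bond in `[C-:4]#[O+:1]`, with a formal negative charge on C4 and a formal positive charge on O1. What remains is the open chain `C[C:3](=[O:6])[C:7](=[C:9]=[O:10])C=O`. O6-C3 rises to a double bond, and C3 is now a ketone carbon bearing the methyl group. C7-C3 drops to a single bond and C9-C7 rises to a double bond, and C9, still bearing O10, is the ketene carbon. Electronic energies in the gas phase, barriers from the reactant at its lowest located minimum; both levels on geometries from B3LYP-D3(BJ)/def2-SVP. From B3LYP-D3(BJ)/def2-SVP to ωB97M-V/def2-TZVP this step's barrier goes from 26.6 kcal/mol to 25.8 kcal/mol: by -0.8 kcal/mol. Its class, 219 steps computed alike, has a median of -0.5 kcal/mol for that change, with eight of ten from -2.4 kcal/mol to +0.3 kcal/mol: this step lies inside that span. A small median move, -0.5 kcal/mol: on a next step of this class computed alike allow for 1.9 kcal/mol around the barrier at B3LYP-D3(BJ)/def2-SVP with the median added: so near the sum came to the barrier at ωB97M-V/def2-TZVP in eight of ten or more of these steps. On this step itself 26.6 kcal/mol with the median added gives 26.1 kcal/mol, 0.3 kcal/mol from the 25.8 kcal/mol at ωB97M-V/def2-TZVP: within that allowance.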